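Which bonds have to be made and broken in `CC(C)CC[CH2:5][c:8]1[n:3][o:9][c:4](=O)[o:6]1>>CC(C)CC[CH2:5][N:3]=[C:8]=[O:6].O=[C:4]=[O:9]`? As drawn, from left to right, this step is a loss of carbon dioxide from a dioxazolone to an isocyanate (the Lossen type). Keep the labels in front of you and go through the list with me. One bond forms: C5-N3. Three bonds break: C5-C8, N3-O9 and C4-O6. C8-O6 rises to a double bond, and O9-C4 rises to a double bond as well.

What do you start from? You start from a five-membered ring. Walk round it: C8 is bonded to N3, N3 to O9, O9 to C4, C4 to O6, and O6 closes the ring onto C8. C4 also carries a carbonyl oxygen outside the ring, an atom without a label, and that oxygen stays on C4 from start to finish. N3, O9 and O6 bear no substituent.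

What does C8 bear? It bears the one substituent of the ring, an alkyl chain attached through C5. C5 is a methylene carbon. The chain runs on from C5 through two further methylene groups to a carbon with two methyl groups, and none of the bonds out there is on your list of changes.

Now, where does each atom end up? Look at N3 and count its partners. In the reactant they are C8 and O9; in the isocyanate they are C8 and C5. Then look at C8. In the reactant its neighbours are C5, N3 and O6; in the isocyanate they are N3 and O6. The alkyl chain stays whole and changes its point of attachment, from carbon to nitrogen.

And the two ring oxygens? They part company. O6 stays with C8 and ends up as the oxygen of the isocyanate. O9 stays with C4, and C4 leaves with O9 and its carbonyl oxygen as carbon dioxide. So one ring gives two molecules: the isocyanate with the whole chain on N3, and carbon dioxide.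

Counted from the minimum at the reactant end of the path, the energies are electronic, at B3LYP-D3(BJ)/def2-SVP in the gas phase; how far a bond has come is measured by the share made of its change in Wiberg bond order from end to end of the path. 38.3 kcal/mol up to the saddle point, -43.9 kcal/mol from end to end of the path. At the saddle point C5-N3 measures 2.21 Å (bond order 0.15), C5-C8 measures 1.57 Å (bond order 0.81), N3-O9 measures 1.94 Å (bond order 0.34) and C4-O6 measures 2.19 Å (bond order 0.17). On the mean the four forming and breaking bonds have come 46% of their way at the saddle point; the 65 steps of its class computed alike show a median of 45%, eight of ten between 44% and 46%: this step lies at the upper edge of that span, within a point of its end. Up to a reaction energy of -46.0 kcal/mol, their median, these steps make up the more downhill half, with saddle points at a median of 45%; the other half at 46%: within a point of each other: in this class the two halves do not part; this step is of the less downhill half. Beside two other classes computed alike, from the most downhill on, each with its median reaction energy and the median of how far the bonds have come at its saddle points: this step's own class, 65 steps: -46.0 kcal/mol, 45%; 251 steps of the kind a [2+2] cycloaddition of two ketenes to a 4-alkylidene beta-lactone (the diketene type): -30.8 kcal/mol, 33%; 67 steps of the kind a [1,7]-sigmatropic hydrogen shift: -3.7 kcal/mol, 49%. Within one point of the median of this step's class: there lie eight of ten or more of its steps, and so much a next step of the class has to allow for.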